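`Clc1ccccc1[N:6]=[N+:3]=[N-:5].N#C[C:7](C#N)=[CH2:4]>>N#C[C:7]1(C#N)[N:6](c2ccccc2Cl)[N:3]=[N:5][CH2:4]1`

`CC[N:6]=[N+:3]=[N-:5].N#C[C:7](C#N)=[CH2:4]>>CC[N:6]1[N:3]=[N:5][CH2:4][C:7]1(C#N)C#N`

Each of the two reactions drawn here, read from left to right, is a 1,3-dipolar cycloaddition of an azide to an alkene.

The single change between the two structures stands on N6: the 2-chlorophenyl member carries a benzene ring there, with chlorine on the ring carbon adjacent to the one bonded to N6, and the ethyl member carries an ethyl group. In each member the azide is a chain of three nitrogens, N6, N3 and N5, drawn with the double bonds N6-N3 and N3-N5, a formal positive charge on N3 and a formal negative charge on the terminal N5. The alkene partner is one molecule in both members: its double bond joins C4, a methylene end, to C7, which bears two cyano groups. Two bonds form in each reaction, N6-C7 and N5-C4: the substituted nitrogen of the azide binds the dicyano carbon, and the terminal nitrogen binds the methylene carbon. N6-N3 drops to a single bond, and C7-C4 drops to a single bond. No bond is drawn as breaking outright, and all atoms of both partners end up in one molecule. The changed group sits directly on N6, an atom that gains a bond, and remains there in the product. Each product is a triazoline, a five-membered ring of N6, N3, N5, C4 and C7, with both cyano groups on C7.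

Both kinds of energy rest on the geometries computed at B3LYP-D3(BJ)/def2-SVP, and the harmonic frequencies are computed there too; at 1.0 kcal/mol or less a gap counts as too close to call; every barrier below is computed at B3LYP-D3(BJ)/def2-SVP in the gas phase; both members' barriers are counted from the separated molecules; a zero-point-corrected energy holds the electronic energy and the zero-point energy of the harmonic vibrations.

For the 2-chlorophenyl member the barrier in electronic energy is 8.3 kcal/mol, for the ethyl member it is 9.8 kcal/mol; the gap is 1.5 kcal/mol, and the lower barrier is the 2-chlorophenyl member's.

In the zero-point-corrected energy the calculation gives 9.3 kcal/mol for the 2-chlorophenyl member and 10.8 kcal/mol for the ethyl member; the gap is 1.5 kcal/mol, and the lower barrier is the 2-chlorophenyl member's.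

The 2-chlorophenyl member's barrier moves by +1.0 kcal/mol from electronic energy to the zero-point-corrected energy, the ethyl member's by +1.0 kcal/mol: taken as the ethyl member's barrier less the 2-chlorophenyl member's, the gap is +1.5 kcal/mol before the change and after, the same to the tenth.

Across 837 counted pairs of 758 reactions in this class, a single barrier moves by a median of 1.2 kcal/mol, the gap of a pair by a median of 0.1 kcal/mol, signs left aside; eight of ten gaps stay within 0.2 kcal/mol; where the gap is called in electronic energy, in 487 pairs, the order holds in the zero-point-corrected energy in 466, turns in none and is too close to call in 21; this pair is among those counted.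

Should a further pair of this class come up, the gap in the zero-point-corrected energy is usually found within 0.2 kcal/mol of the gap in electronic energy; a barrier by itself moves by 1.2 kcal/mol in the median, at least twice as far as a gap (0.1 kcal/mol); these numbers are on the change of the kind of energy alone, not on how true the harmonic treatment is.

For this pair the gap's move is 0.0 kcal/mol: within the 0.2 kcal/mol that covers eight cases of ten; the pair's order holds: the 2-chlorophenyl member has the lower barrier in electronic energy and in the zero-point-corrected energy.

How often such an estimate holds was counted on some computed cases of the class; for further cases it may hold less often.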